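`Cc1ccc[n:8]c1.CO[CH2:6][Br:7]`

I start with what is drawn. C6 carries a methoxy group and Br7, so it is a methylene carbon between oxygen and bromine. N8 is the nitrogen of a six-membered ring, and that ring carries one methyl group. A single ring carbon stands between N8 and the carbon with the methyl group. N8 has no formal charge as drawn. I write the step out: `Cc1ccc[n:8]c1.CO[CH2:6][Br:7]>>CO[CH2:6][n+:8]1cccc(C)c1.[Br-:7]`. N8-C6 forms. C6-Br7 breaks. Br7 leaves as bromide, and the ring nitrogen ends up with a positive charge. As drawn, from left to right, this step is a Menshutkin-type alkylation of an azine at nitrogen by an alkyl halide.

Now to what one would expect from these structures. The forecaster reasoned that the oxygen should let C6 tolerate positive charge at the transition state. It expected that to lower the barrier, and it expected the good leaving group to help as well. The forecaster thought the methyl group should raise the donor strength of N8 a little. The forecaster reasoned that C6-Br7 should therefore stretch ahead of N8-C6. The forecaster pictured the leaving group departing earlier along the path than the nucleophile arrives. The transition state would lie midway along the overall coordinate, and so would be central. The forecaster assumed a single concerted event with one transition state, in one stage.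

I turn to the path itself. Barriers are counted from the complex of the two partners; unless something else is named they are given in electronic energy, in a conductor-like polarizable continuum model of acetonitrile, at B3LYP-D3(BJ)/ma-def2-SVP (with p functions on hydrogen); the geometries were optimised in that medium too. The charges are IAO charges and the bond orders are of Wiberg's kind, in the IAO basis.

The two bonds to watch are N8-C6 and C6-Br7. 26% into the stretch of the path in which the bonds change, the electronic energy at B3LYP-D3(BJ)/ma-def2-SVP (with p functions on hydrogen) in a conductor-like polarizable continuum model of acetonitrile stands at 3.7 kcal/mol above the complex of the two partners; N8-C6 is 2.59 Å long (bond order 0.09), C6-Br7 is 2.45 Å long (0.50).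

Next I need the saddle point. Where does the transition state lie? The transition state lies at 33% of the stretch of the path in which the bonds change.

I commit to that place and ask the next thing. How high is the climb? The calculation gives a barrier in electronic energy above the complex of the two partners at ωB97M-V/def2-TZVP//B3LYP-D3(BJ)/ma-def2-SVP (with p functions on hydrogen) in a conductor-like polarizable continuum model of acetonitrile that comes to 7.0 kcal/mol. Beside it stands a barrier in electronic energy above the complex of the two partners at B3LYP-D3(BJ)/ma-def2-SVP (with p functions on hydrogen) in a conductor-like polarizable continuum model of acetonitrile that comes to 3.9 kcal/mol. The blind forecast of 15.0 kcal/mol for the barrier in electronic energy above the complex of the two partners at B3LYP-D3(BJ)/ma-def2-SVP (with p functions on hydrogen) in a conductor-like polarizable continuum model of acetonitrile was 11.1 kcal/mol too high. On where the saddle point sits, the blind forecast that the transition state would be central does not hold: the two forming and breaking bonds have made 33% of their change in bond order at the transition state, on average: by that measure (under 40% early, over 60% late) it is early; where it lies on the way, in per cent of the stretch, is another measure.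

Now the two bonds in turn. Do C6-Br7 and N8-C6 change together or one after the other? C6-Br7 is half changed at 32% of the stretch of the path in which the bonds change. On the forming side, N8-C6 is half changed at 66% of that stretch. As to the sequence, the blind forecast that C6-Br7 would change before N8-C6 along the path holds: along the path N8-C6 lags behind C6-Br7.

The shape of the path comes next. The forecast that the path would run in one stage holds: along the path the bonds change in one stage.

I look again at N8-C6 and C6-Br7 past the saddle point. 75% into the stretch of the path in which the bonds change, the electronic energy at B3LYP-D3(BJ)/ma-def2-SVP (with p functions on hydrogen) in a conductor-like polarizable continuum model of acetonitrile stands at 4.6 kcal/mol below the complex of the two partners; N8-C6 is 1.94 Å long (bond order 0.55), C6-Br7 is 3.06 Å long (0.06). At 75% of that stretch the path is not yet at its end: the energy there lies 19.6 kcal/mol above the minimum at the product end of the path. The step has a reaction energy in electronic energy between the minima at the two ends of the path at B3LYP-D3(BJ)/ma-def2-SVP (with p functions on hydrogen) in a conductor-like polarizable continuum model of acetonitrile that comes to -24.2 kcal/mol.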